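In `CC[C:4]#[N+:2][O-:3].C1CC1[C:7]#[CH:1]>>CC[c:4]1[n:2][o:3][cH:1][c:7]1C1CC1` two new bonds have to be made, C4-C7 and O3-C1. The step drawn here, read from left to right, is a 1,3-dipolar cycloaddition of a nitrile oxide to an alkyne. Partner A is `CC[C:4]#[N+:2][O-:3]`, which bears N2, O3 and C4, and partner B is `[CH:1]#[C:7]C1CC1`, which bears C1 and C7.

Read along partner A, the three reacting atoms run C4, N2, O3: N2 carries a formal positive charge, O3 carries a formal negative charge, and C4 bears the ethyl group. In partner B, C7 and C1 are joined by a triple bond; C7 bears the cyclopropyl ring and C1 bears a hydrogen atom. C4 has to bond to C7 and O3 to C1, so the carbon with the ethyl group and the carbon with the cyclopropyl ring end up as neighbours in the new ring, which holds C4, N2, O3, C1 and C7. The drawing marks no bond for outright breaking. The place to look next is the geometry of the saddle point.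

At the optimised saddle point, which has a single imaginary frequency of 445i cm-1, the reacting atoms form a ring of five atoms. How long are the two new contacts there? The structure has 2.25 Å for C4-C7 and 2.28 Å for O3-C1 at the transition state. For comparison, the path finishes with a C4-C7 distance of 1.44 Å at the product end of the path and an O3-C1 distance of 1.34 Å.

Bond orders are Wiberg bond orders in the IAO basis and charges are IAO charges. How far has each new bond come, and what has become of the bonds already present? The bond order of C4-C7 at the transition state, 0.26, and that of O3-C1, 0.22, are about the same, and the two forming bonds have made 20% of their change in bond order on average at the transition state. C4-C7 and O3-C1 are about equally far along at the transition state. Among the bonds drawn in the partners, the saddle point shows a bond order of 1.41 for N2-O3 at the transition state, a bond order of 2.13 for C4-N2 and a bond order of 2.57 for C7-C1. This is an early transition state, and the path runs in one stage.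

Energies enter from here on. Unless something else is named, an energy here is a free energy (low modes after Grimme, 1 M) at B3LYP-D3(BJ)/def2-SVP in the gas phase and a barrier is counted from the separated molecules.

Does one partner hand electrons to the other on the way to the saddle point? The calculation assigns a net charge of 0.00 e on partner A at the transition state and a net charge of 0.00 e on partner B at the transition state. The frontier orbitals offer two pairings between the partners. The gap from the HOMO of partner B to the LUMO of partner A at B3LYP-D3(BJ)/def2-SVP, 7.4 eV, is smaller than the gap from the HOMO of partner A to the LUMO of partner B at B3LYP-D3(BJ)/def2-SVP, 7.7 eV.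

What does it cost to bend each partner into its shape at the saddle point? The electronic distortion energy of partner A at B3LYP-D3(BJ)/def2-SVP in the gas phase, 18.1 kcal/mol, is larger than that of partner B, 7.3 kcal/mol. Against this cost stands an electronic interaction energy of -13.1 kcal/mol between the two distorted partners at the transition state at B3LYP-D3(BJ)/def2-SVP in the gas phase.

How high is the barrier, and where does the step end? On the barrier, level after level on the same structures (the saddle point and the minima on both sides, from B3LYP-D3(BJ)/def2-SVP), the barrier in free energy (low modes after Grimme, 1 M) above the separated molecules in the gas phase reads 23.9 kcal/mol at B3LYP-D3(BJ)/def2-SVP, 29.2 kcal/mol at B3LYP/6-31G(d), 31.5 kcal/mol at M06-2X/def2-TZVP and 26.3 kcal/mol at PBE0-D3(BJ)/def2-TZVP. The step closes with a -62.5 kcal/mol reaction energy between the separate, relaxed molecules of the two sides, in free energy (low modes after Grimme, 1 M) at B3LYP-D3(BJ)/def2-SVP in the gas phase.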